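The forecaster could see the two drawn structures, the list of bonds that change and the setting of the calculation. It could see no number of the calculation: no energy, no distance, no bond order. The reactant is `O[O:5][C:8](O)(O)[CH:1]=[CH2:4]` and the product is `O[O:5][CH2:4][CH:1]=[C:8](O)O`.

Read off the drawings, the step is a shift of one oxygen from one end of a three-carbon unit to the other. In the reactant, O5 of the hydroperoxy group is bonded to C8, the carbon that also bears two hydroxyl groups and the vinyl group. In the product, O5 is bonded to C4, which is now a methylene carbon. C8-O5 breaks. C4-O5 forms. C1-C4 drops to a single bond. C8-C1 rises to a double bond. The four reacting atoms C8, C1, C4 and O5 make up a ring of four atoms at the transition state.

The forecaster reasoned that a shift in which the same oxygen both leaves and arrives has no helpful orbital overlap and should be costly. It thought that a ring of four atoms would add to that cost. The forecaster argued that the two hydroxyl groups on C8 would feed electron density into that carbon as its bond to O5 stretches. It expected this to temper the barrier and to make both partial bonds to O5 long. The forecaster judged that reactant and product should lie close in energy, so that nothing would push the transition state toward either side. The forecaster concluded that the transition state would be central, with the two bonds to O5 at equal length.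

The saddle point and the energies are the RGD1 data set's: electronic energies at B3LYP-D3/TZVP in the gas phase, each side as the set optimised it. The set assigned the saddle point to this reaction with a trained classifier and reports no path followed from it at a DFT level. Bond orders (Wiberg, IAO basis) and IAO charges are ours, at B3LYP-D3(BJ)/def2-SVP on the set's geometries.

A bench chemist asks about the geometry at the saddle point before anything else. The calculation gives C4-O5 at 2.16 Å and C8-O5 at 2.29 Å at the transition state. On the share of change in each of these two bonds: C4-O5 has made 39% of its change in bond order, and C8-O5 has made 76% of its change in bond order. For the pair as a whole, the two forming and breaking bonds have made 58% of their change in bond order on average. The carbon skeleton shows a C1-C4 bond order of 1.51 and a C8-C1 bond order of 1.28. The charges give C8 with a charge of 0.51 e and O5 with a charge of -0.43 e.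

Next come the energies. The calculation gives a barrier of 43.0 kcal/mol above the reactant. Between the two sides it gives a -2.4 kcal/mol reaction energy. For the back reaction it gives a reverse barrier above the product that comes to 45.4 kcal/mol.

Now the verdicts, item by item. On the position of the transition state: the blind forecast that the transition state would be central holds: this is a central transition state. On the forming bond: the blind forecast of 2.05 Å for C4-O5 at the transition state is 0.11 Å shorter than the calculated value and counts as a hit. On the breaking bond: the forecast of 2.05 Å for C8-O5 is 0.24 Å shorter than the calculated value. On the height of the climb: the blind forecast of 33.0 kcal/mol for the barrier lies 10.0 kcal/mol under the calculated value.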